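`CC(C)/[CH:7]=[S+:9]/[O-:3].CC(=O)[C:8](C)=[CH2:6]`

The carbon C7 of `CC(C)/[CH:7]=[S+:9]/[O-:3]` carries one hydrogen and an isopropyl group and is doubly bonded to S9, and S9 in turn carries O3; as drawn, S9 bears a formal positive charge and O3 a formal negative one. This partner is the same in all four members. Its counterpart in the acetyl member is `CC(=O)[C:8](C)=[CH2:6]`, an alkene with two hydrogens on C6 and, on C8, a methyl group and the acetyl group. The other three alkenes are `[CH2:6]=[C:8](C)C=O` in the formyl member, `[CH2:6]=[C:8](C)C(=O)C(F)(F)F` in the trifluoroacetyl member and `[CH2:6]=[C:8](C)S(C)(=O)=O` in the methylsulfonyl member. The methylene end C6 and the methyl group on C8 stay the same throughout; the group on C8 is what varies, and it stands directly on an atom that takes up a new bond. Three members attach a carbonyl carbon to C8, and that carbon bears a hydrogen in the formyl member, a methyl group in the acetyl member and a trifluoromethyl group in the trifluoroacetyl member. The methylsulfonyl member attaches a sulfur atom to C8, and that sulfur bears two oxygens and a methyl group.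

The acetyl case as a whole is `CC(C)/[CH:7]=[S+:9]/[O-:3].CC(=O)[C:8](C)=[CH2:6]>>CC(=O)[C@:8]1(C)[C@@H:7](C(C)C)[S:9][O:3][CH2:6]1`. Two bonds form in every member, C7-C8 and O3-C6. C7-S9 drops to a single bond, and C8-C6 drops to a single bond. The product `CC(=O)[C@@:8]1(C)[CH2:6][O:3][S:9][C@@H:7]1C(C)C` holds a five-membered ring made of C7, S9, O3, C6 and C8, and C8 in that ring keeps the methyl group and the acetyl group. The methylsulfonyl product `CC(C)[C@H:7]1[S:9][O:3][CH2:6][C@:8]1(C)S(C)(=O)=O` has the same ring, with a further sulfur atom attached to C8 outside it.

The forecaster expected that the barrier would fall as the group on C8 became a stronger acceptor. The forecaster reasoned that such a group would pull down the empty orbital of the alkene and would stabilise the partial negative charge developing on C8. The trifluoroacetyl member should have the lowest barrier, and the forecaster argued that its carbonyl would be conjugated with the alkene and drained by the trifluoromethyl group. The formyl member was expected next, and the forecaster thought that a formyl group would be a somewhat stronger acceptor than an acetyl group. The acetyl member should follow, and the forecaster assumed that the methyl of its ketone would weaken the carbonyl slightly. The methylsulfonyl member should have the highest barrier, and the forecaster reasoned that a sulfone would withdraw mainly by induction and would conjugate with the alkene less than a carbonyl.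

In the calculation, energies are given in electronic energy at ωB97M-V/def2-TZVP//B3LYP-D3(BJ)/def2-SVP in the gas phase, unless something else is named, and a barrier is counted from the separated molecules. Each member's transition state is the exo one; the endo paths are not compared here. Concerning the barriers of the four members, the blind forecast that the barriers would rise in the order the trifluoroacetyl member, the formyl member, the acetyl member and the methylsulfonyl member does not hold: in rising order of the barrier in electronic energy above the separated molecules at ωB97M-V/def2-TZVP//B3LYP-D3(BJ)/def2-SVP in the gas phase: the trifluoroacetyl member, 14.9 kcal/mol, and the methylsulfonyl member, 15.7 kcal/mol, about the same; the acetyl member, 17.3 kcal/mol, and the formyl member, 17.3 kcal/mol, about the same. The series as a whole covers a range of 2.4 kcal/mol between the lowest and the highest value of the barrier in electronic energy above the separated molecules at ωB97M-V/def2-TZVP//B3LYP-D3(BJ)/def2-SVP in the gas phase in the series.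

What differs at the saddle point itself? Across the optimised structures, in rising order of the length of C7-C8 at the transition state: the methylsulfonyl member, 2.37 Å, and the acetyl member, 2.39 Å, about the same; the formyl member, 2.45 Å; the trifluoroacetyl member, 2.59 Å. The same structures also show an O3-C6 distance of 1.82 Å at the transition state of the trifluoroacetyl member and an O3-C6 distance of 1.88 Å at the transition state of the formyl member. The remaining members have an O3-C6 distance of 1.91 Å at the transition state of the methylsulfonyl member and an O3-C6 distance of 1.93 Å at the transition state of the acetyl member.

A further measure of the saddle point is bond order, and the bond orders are of Wiberg's kind, in the IAO basis, at B3LYP-D3(BJ)/def2-SVP. In rising order of the share of its change in bond order that C7-C8 has made at the transition state: the trifluoroacetyl member, 22%; the formyl member, 28%, and the acetyl member, 31%, and the methylsulfonyl member, 33%, about the same. O3-C6 has covered 53% of the way to its product bond order at the transition state of the trifluoroacetyl member, and O3-C6 has covered 46% of the way to its product bond order at the transition state of the methylsulfonyl member. At the transition state of the trifluoroacetyl member, C7-C8 is less advanced than O3-C6. On average the two forming bonds stand at 37% of their change in bond order at the transition state of the trifluoroacetyl member, and on average the two forming bonds stand at 40% of their change in bond order at the transition state of the methylsulfonyl member. For the balance between the two forming bonds, in rising order of the synchronicity at the transition state: the trifluoroacetyl member, 0.58; the formyl member, 0.72; the acetyl member, 0.79, and the methylsulfonyl member, 0.84, about the same. The transition state is early in all four members.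

Does the reaction energy go along with the barrier here? In rising order of the reaction energy in electronic energy between the separate, relaxed molecules of the two sides at ωB97M-V/def2-TZVP//B3LYP-D3(BJ)/def2-SVP in the gas phase: the methylsulfonyl member, -34.4 kcal/mol; the acetyl member, -31.2 kcal/mol, and the trifluoroacetyl member, -30.6 kcal/mol, about the same; the formyl member, -29.3 kcal/mol. Among the four members, in every pair that differs in both, the lower barrier in electronic energy above the separated molecules at ωB97M-V/def2-TZVP//B3LYP-D3(BJ)/def2-SVP in the gas phase goes with the lower reaction energy between the separate, relaxed molecules of the two sides; in one further pair the barrier differs though the reaction energy does not.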